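Read from left to right, `CS[C:7](=[S:1])[O:9][c:4]1ccc(C(C)C)cc1>>CS[C:7]([S:1][c:4]1ccc(C(C)C)cc1)=[O:9]` asks for one new bond and the loss of one: C4-S1 forms and C4-O9 breaks. C4 belongs to the benzene ring, with the isopropyl group at the para position of that ring, and the ring passes from O9 to S1. Both O9 and S1 are bonded to C7 on each side of the arrow, and C7 keeps its methylthio group. Around C7 the drawn double bond changes partner: C7-S1 drops to a single bond and O9-C7 rises to a double bond. As drawn, from left to right, this step is a 1,3 shift of an aryl group from oxygen to sulfur in O-aryl thiono compounds.

How high is the saddle point between these two structures? What becomes of that figure when the kind of energy changes, and from which point is it counted? And where does the step end, measured from its start?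

An answer needs a convention. Unless the sentence names something else, read every energy as electronic energy at ωB97M-V/def2-TZVP on geometries from B3LYP-D3(BJ)/def2-SVP in the gas phase and every barrier as measured from the reactant at its lowest located minimum. The step faces a 42.6 kcal/mol barrier above the reactant at its lowest located minimum, in electronic energy at ωB97M-V/def2-TZVP//B3LYP-D3(BJ)/def2-SVP in the gas phase. This bare figure is the starting place for a walk through the kinds of energy.

What does zero-point energy do to it? The calculation places the step at a 40.9 kcal/mol barrier above the reactant at its lowest located minimum, in electronic energy with zero-point energy at ωB97M-V/def2-TZVP//B3LYP-D3(BJ)/def2-SVP in the gas phase. Enthalpy is the next kind, and here the step shows a 40.8 kcal/mol barrier above the reactant at its lowest located minimum, in enthalpy at ωB97M-V/def2-TZVP//B3LYP-D3(BJ)/def2-SVP in the gas phase. Free energy comes next, treated harmonically: the step has a 42.1 kcal/mol barrier above the reactant at its lowest located minimum, in free energy (harmonic, 1 atm) at ωB97M-V/def2-TZVP//B3LYP-D3(BJ)/def2-SVP in the gas phase. At B3LYP-D3(BJ)/def2-SVP in the gas phase, free energy (harmonic, 1 atm) in place of electronic energy moves the barrier, counted from the reactant at its lowest located minimum, by 0.5 kcal/mol: the two values count as about the same.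

The treatment of low modes after Grimme places the entropy of each vibration between that of a harmonic oscillator and that of a free rotor, the softer the vibration the nearer to the rotor, while zero-point energy and enthalpy stay harmonic. Under that treatment the step faces a 41.3 kcal/mol barrier above the reactant at its lowest located minimum, in free energy (low modes after Grimme, 1 atm) at ωB97M-V/def2-TZVP//B3LYP-D3(BJ)/def2-SVP in the gas phase. At B3LYP-D3(BJ)/def2-SVP in the gas phase, free energy (low modes after Grimme, 1 atm) in place of electronic energy lowers the barrier, counted from the reactant at its lowest located minimum, by 1.3 kcal/mol. The standard state is the remaining setting. For the molar convention the calculation has a 42.1 kcal/mol barrier above the reactant at its lowest located minimum, in free energy (harmonic, 1 M) at ωB97M-V/def2-TZVP//B3LYP-D3(BJ)/def2-SVP in the gas phase, and beside it stands a 41.3 kcal/mol barrier above the reactant at its lowest located minimum, in free energy (low modes after Grimme, 1 M) at ωB97M-V/def2-TZVP//B3LYP-D3(BJ)/def2-SVP in the gas phase.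

From where is all this counted? The step has one reactant, `CSC(=S)Oc1ccc(C(C)C)cc1`, with no second partner to separate from it. The path itself gives a 42.6 kcal/mol barrier above the minimum at the reactant end of the path, in electronic energy at ωB97M-V/def2-TZVP//B3LYP-D3(BJ)/def2-SVP in the gas phase.

The path leads to `CS[C:7](=[O:9])[S:1][c:4]1ccc(C(C)C)cc1`, with the ring on S1 and O9 doubly bonded to C7. The step has a -14.9 kcal/mol reaction energy between the minima at the two ends of the path, in electronic energy at ωB97M-V/def2-TZVP//B3LYP-D3(BJ)/def2-SVP in the gas phase. The step shows a -13.4 kcal/mol reaction energy between the minima at the two ends of the path, in electronic energy at B3LYP-D3(BJ)/def2-SVP in the gas phase.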